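`CC(=O)OC[C:9]1([C:2](=O)[N:3]=[N+:6]=[N-:4])CCC1>>CC(=O)OC[C:9]1([N:3]=[C:2]=O)CCC1.[N:6]#[N:4]`

`O=[C:2]([N:3]=[N+:6]=[N-:4])[C:9]1(C2OCCO2)CCC1>>[N:4]#[N:6].O=[C:2]=[N:3][C:9]1(C2OCCO2)CCC1`

One class holds both reactions shown: taken from left to right as drawn, either one is a Curtius rearrangement.

Same in both, the acetoxymethyl member and the 1,3-dioxolan-2-yl member: the left-hand side is a single molecule, a cyclobutane ring with a carbonyl azide on one ring carbon, and the right-hand side is two molecules, an isocyanate on that same ring carbon plus dinitrogen. Labels, good for both members: the ring carbon is C9, the carbonyl carbon is C2, and the azide chain runs N3, N6, N4, with N3 on C2. Bond changes, once for both: C9-N3 forms, and C9-C2 breaks, so the ring carbon carries nitrogen on the right where it carried the carbonyl carbon on the left. N3-N6 breaks, which leaves N6 and N4 as the dinitrogen molecule, their link a double bond on the left and a triple bond on the right. C2-N3 rises to a double bond, and with the oxygen on C2 that makes the isocyanate.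

The one change from member to member is the other substituent on C9: an acetoxymethyl group in the acetoxymethyl member, a 1,3-dioxolan-2-yl group in the 1,3-dioxolan-2-yl member. On both sides of each reaction, that group sits directly on C9, an atom whose bonds change.

Two reaction energies within 1.0 kcal/mol of each other are too close to call; otherwise the more negative one is named as the lower; the structures of reactants and products were optimised once, in the gas phase, and both media use them; right-hand side less left-hand side, taken between the separate, relaxed molecules of the two sides: that is either member's reaction energy; the four reaction energies are electronic energies, computed at B3LYP-D3(BJ)/def2-SVP.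

Taken in the gas phase, the reaction energy is -46.0 kcal/mol in the acetoxymethyl member's case and -48.7 kcal/mol in the 1,3-dioxolan-2-yl member's; the two differ by 2.7 kcal/mol, with the 1,3-dioxolan-2-yl member the lower.

In a conductor-like polarizable continuum model of toluene the acetoxymethyl member shows a reaction energy of -45.7 kcal/mol, the 1,3-dioxolan-2-yl member one of -47.9 kcal/mol: a difference of 2.2 kcal/mol, and the 1,3-dioxolan-2-yl member lies lower.

Run the 1,3-dioxolan-2-yl member's reaction forwards and the acetoxymethyl member's backwards, on paper: the energy of that exchange is the 1,3-dioxolan-2-yl member's reaction energy less the acetoxymethyl member's.

As the medium changes, the acetoxymethyl member's reaction energy shifts by +0.3 kcal/mol, the 1,3-dioxolan-2-yl member's by +0.8 kcal/mol: the difference goes from -2.7 kcal/mol to -2.2 kcal/mol, a change of 0.5 kcal/mol.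

In this class, where 297 pairs of 203 reactions are counted, signs aside, the median is 0.3 kcal/mol for a reaction energy's shift and 0.2 kcal/mol for a difference's change, and 0.5 kcal/mol bounds the change in eight pairs out of ten; a lower member can be named in the gas phase in 148 pairs: in the conductor-like model of toluene the same member is lower in 139, the other in none, and the call is too close in 9; that count includes this pair.

If the pair is a new one of this class, take the difference as it stands in the gas phase and use that value in the conductor-like model of toluene: eight pairs out of ten stay within 0.5 kcal/mol; the lower member stays the lower in 139 of 148 pairs that can be ranked; one reaction energy alone shifts by 0.3 kcal/mol in the median, more than the 0.2 kcal/mol of a difference but short of double; the accuracy of the continuum model is not what these counts test.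

For this pair the rule is off by 0.5 kcal/mol, a miss within the 0.5 kcal/mol that covers eight pairs in ten; in the gas phase as in the conductor-like model of toluene, the lower reaction energy belongs to the 1,3-dioxolan-2-yl member.

How often such an estimate holds was counted on some computed cases of the class; for further cases it may hold less often.

For steps of this kind the more reliable ωB97M-V/def2-TZVP puts the gas-phase reaction energy about 9 kcal/mol lower than B3LYP-D3(BJ)/def2-SVP does.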